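Let us begin with what the board shows us. We draw the two partners, `C[C:7]#[N+:8][CH2-:1]` and `C[C:2]#[C:5]c1cccc(C#N)c1`. In the first, C1 is a methylene end with a formal negative charge. It is bound to N8, which has a formal positive charge, and N8 is tied by a triple bond to C7, which bears a methyl group. In the second, a triple bond joins C2 and C5. C2 bears a methyl group, and C5 bears the aryl ring with its cyano group.

Each partner offers two carbons, so we have two ways of pairing them. Path 2 goes on the board as `C[C:7]#[N+:8][CH2-:1].C[C:2]#[C:5]c1cccc(C#N)c1>>C[C:7]1=[N:8][CH2:1][C:2](C)=[C:5]1c1cccc(C#N)c1`. Here the new bonds are C7-C5 and C1-C2. The aryl-bearing C5 then stands next to C7 in the ring. Path 1 goes on the board as `C[C:7]#[N+:8][CH2-:1].C[C:2]#[C:5]c1cccc(C#N)c1>>C[C:7]1=[N:8][CH2:1][C:5](c2cccc(C#N)c2)=[C:2]1C`. Here the new bonds are C7-C2 and C1-C5. The aryl-bearing C5 then stands next to C1 in the ring. Both products are drawn as five-membered rings with one nitrogen in the ring. In both drawings the triple bond of the alkyne has become a double bond, and so has the C7-N8 triple bond. The same four carbons take part in both paths, and only the pairing differs.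

What would one expect from these drawings alone? The forecaster reasoned that C1 would be the carbanion-like end of the dipole and would seek the most electron-poor carbon of the partner, a premise that is probably mistaken, since the more nucleophilic end of a simple nitrile ylide is usually the nitrile carbon, here C7. On that same premise, the forecaster judged that C7 would be the less nucleophilic end. The aryl ring was thought to be the one group polarizing the triple bond. It reasoned that the larger coefficient of the accepting orbital would sit on C2. It reasoned that C5 would tolerate building negative or radical character and would suit the bond to C7. The forecaster assumed that contacts between groups would not tell the paths apart. The forecaster reasoned that C1 would go to C2 and C7 to C5. The forecaster expected that path 2 would have the lower barrier.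

What follows is electronic energy at ωB97M-V/def2-TZVP on geometries from B3LYP-D3(BJ)/def2-SVP in the gas phase wherever nothing else is named, with each barrier counted from the separated molecules. On the heights of the two barriers, the blind forecast that path 2 would have the lower barrier does not hold: the barrier in electronic energy above the separated molecules at ωB97M-V/def2-TZVP//B3LYP-D3(BJ)/def2-SVP in the gas phase on path 1, 8.5 kcal/mol, and that on path 2, 8.4 kcal/mol, are about the same.

Now we walk along each path to its saddle point. The bond orders are of Wiberg's kind, in the IAO basis and the charges are IAO charges, at B3LYP-D3(BJ)/def2-SVP. The transition state is early in both paths. On path 2 we read the two new bonds side by side. C7-C5 has covered 15% of the way to its product bond order at the transition state of path 2, and C1-C2 has covered 22% of the way to its product bond order. Path 1 has its own pair of new bonds. C7-C2 has covered 22% of the way to its product bond order at the transition state of path 1, and C1-C5 has covered 15% of the way to its product bond order.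

With both saddle points on the board, we come back to the gap between them. The barrier in electronic energy above the separated molecules at ωB97M-V/def2-TZVP//B3LYP-D3(BJ)/def2-SVP in the gas phase of path 2 and that of path 1 lie 0.1 kcal/mol apart, which counts as about the same. Path 2 and path 1 lie too close to name a winner.

What do the charges at these two saddle points look like? We begin with the methylene end. The charge on C1 at the transition state of path 1, -0.23 e, is more positive than that at the transition state of path 2, -0.27 e. At the other end of the dipole, path 1 has 0.06 e on C7 at the transition state of path 1, and path 2 has 0.08 e on C7 at the transition state of path 2. On the alkyne carbons, path 1 has -0.03 e on C2 at the transition state of path 1 and -0.11 e on C5. Path 2 shows -0.05 e on C2 at the transition state of path 2 and -0.10 e on C5.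

Then we go on to the two ring products that we drew at the start. The reaction energy in electronic energy between the separate, relaxed molecules of the two sides at ωB97M-V/def2-TZVP//B3LYP-D3(BJ)/def2-SVP in the gas phase on path 1, -95.2 kcal/mol, and that on path 2, -95.0 kcal/mol, are about the same. The barrier in electronic energy above the separated molecules at B3LYP-D3(BJ)/def2-SVP in the gas phase on path 1, 5.2 kcal/mol, and that on path 2, 5.3 kcal/mol, are about the same.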